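Picture what the forecaster had in hand: the drawn structures, the list of bonds that change, the method, and the question. It had no energy, no length and no bond order from any calculation. You are in the same position for the next minute, so look at the drawing with me: `C[CH:5]=[N+:1]=[N-:9].CC(=O)O[CH:8]=[C:4](C)C>>CC(=O)O[C@H:8]1[C@@H:5](C)[N:1]=[N:9][C:4]1(C)C`.

Who is who? Partner A is `C[CH:5]=[N+:1]=[N-:9]`, which bears N1, C5 and N9, and partner B is `CC(=O)O[CH:8]=[C:4](C)C`, which bears C4 and C8. Partner A is a chain of three reacting atoms, with a methyl group on C5. In partner B the acetoxy group sits on C8 and two methyl groups sit on C4. What must happen? C5-C8 forms and N9-C4 forms, and the product carries a five-membered ring with a nitrogen-nitrogen double bond in it.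

Now the forecaster's line of thought. The forecaster reasoned that C5 has the largest frontier weight of partner A and would reach out to the alkene most eagerly. It reasoned that the ester oxygen pushes density toward C4, so C8 should be the more accepting carbon. The forecaster therefore expected a fairly tight C5-C8 contact at the saddle point. It thought that N9 would meet a carbon with two methyl groups and plenty of electron density of its own, so the N9-C4 distance should stay clearly longer. On the barrier, the forecaster argued that both partners are rich in electrons, so the frontier match should be poor and the climb should exceed that of an ordinary alkene. It expected a further cost from fixing two molecules into one ring. With those two lengths in mind, the forecaster judged that the transition state should be central.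

Let us turn to the optimised saddle point, where the reacting atoms form a ring of five atoms. How long is the carbon-carbon contact? The geometry has C5-C8 at 2.27 Å at the transition state. The forecast of 2.22 Å for C5-C8 came out 0.05 Å too short, which counts as a hit. And the contact to nitrogen? There you find N9-C4 at 2.26 Å. On that distance, the forecast of 2.55 Å for N9-C4 came out 0.29 Å too long.

How high is the climb? You need a convention for the energies: barriers are counted from the complex of the two partners; unless something else is named they are given in free energy (low modes after Grimme, 1 M), in the gas phase, at ωB97M-V/def2-TZVP//B3LYP-D3(BJ)/def2-SVP. The calculation then arrives at a 23.1 kcal/mol barrier in free energy (low modes after Grimme, 1 M) above the complex of the two partners at ωB97M-V/def2-TZVP//B3LYP-D3(BJ)/def2-SVP in the gas phase. As for that height, the blind forecast of 28.0 kcal/mol for the barrier in free energy (low modes after Grimme, 1 M) above the complex of the two partners at ωB97M-V/def2-TZVP//B3LYP-D3(BJ)/def2-SVP in the gas phase came out 4.9 kcal/mol too high.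

The last question is where along the way the saddle point stands. A word on the yardstick: the charges are IAO charges and the bond orders are of Wiberg's kind, in the IAO basis, at B3LYP-D3(BJ)/def2-SVP. Bond by bond, C5-C8 stands at 35% of its change in bond order at the transition state, and N9-C4 stands at 30% of its change in bond order. Averaged, the two forming bonds have made 32% of their change in bond order on average. The blind forecast that the transition state would be central does not hold: the transition state is early.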